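`CC(C)[C:3](=[N:6]\C)/[CH:2]=[C:9](/C)[O:5][C:1](C)=O`

An isopropyl group stands on C3, and C3 carries the double bond to N6, which bears a methyl group. C3 is joined through C2, a carbon with one hydrogen, to C9, which bears a methyl group and O5. O5 in turn carries the acetyl group, whose carbonyl carbon is C1. The reaction as drawn is `CC(C)[C:3](=[N:6]\C)/[CH:2]=[C:9](/C)[O:5][C:1](C)=O>>CC(C)/[C:3]([N:6](C)[C:1](C)=O)=[CH:2]/[C:9](C)=[O:5]`. As drawn, from left to right, this step is a 1,5-shift of an acyl group from oxygen to nitrogen. Comparing the two sides, N6-C1 forms and O5-C1 breaks, so the acetyl group ends up on N6 beside the methyl group. C3-C2 and C9-O5 each rise to a double bond, while N6-C3 and C2-C9 each drop to a single bond.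

From these structures the forecaster reasoned that an enol ester and an imine would give way to an amide and a ketone, and that this exchange would bring a clear gain in bond strength. It expected the nitrogen lone pair to conjugate through C3 and C2 into the new ketone. It also thought that the acetyl group on nitrogen would compete with that conjugation. The forecaster concluded that the step would be clearly downhill.

For the barrier, the forecaster judged the cyclic geometry favourable and the nitrogen a reasonable nucleophile. It expected resistance from a moderately electrophilic acetyl carbon and a weakly basic imine nitrogen. It reasoned that no solvent would assist the charge separation, and that the conjugated chain would have to twist to bring N6 over C1. The forecaster inferred its barrier from these points.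

In what follows, barriers are counted from the reactant at its lowest located minimum; unless something else is named they are given in electronic energy, in the gas phase, at ωB97M-V/def2-TZVP//B3LYP-D3(BJ)/def2-SVP. The calculation gives a 7.7 kcal/mol barrier in electronic energy above the reactant at its lowest located minimum at ωB97M-V/def2-TZVP//B3LYP-D3(BJ)/def2-SVP in the gas phase. The blind forecast of 27.0 kcal/mol for the barrier in electronic energy above the reactant at its lowest located minimum at ωB97M-V/def2-TZVP//B3LYP-D3(BJ)/def2-SVP in the gas phase lies 19.3 kcal/mol over the calculated value.

The same structures can be carried to other levels: keeping the structures of the saddle point and of the minima on both sides as B3LYP-D3(BJ)/def2-SVP gave them, the barrier in electronic energy above the reactant at its lowest located minimum in the gas phase is 5.7 kcal/mol at B3LYP-D3(BJ)/def2-SVP, 6.6 kcal/mol at B3LYP-D3(BJ)/6-31G(d), 6.6 kcal/mol at B3LYP-D3(BJ)/def2-TZVP, 8.4 kcal/mol at M06-2X/6-31G(d) and 7.7 kcal/mol at ωB97M-V/def2-TZVP. Taken one at a time, in electronic energy in the gas phase, the change from B3LYP-D3(BJ)/def2-SVP to B3LYP-D3(BJ)/6-31G(d)//B3LYP-D3(BJ)/def2-SVP moves the barrier, counted from the reactant at its lowest located minimum, by 0.9 kcal/mol, which counts as about the same. Likewise, in electronic energy in the gas phase, the change from B3LYP-D3(BJ)/def2-SVP to B3LYP-D3(BJ)/def2-TZVP//B3LYP-D3(BJ)/def2-SVP moves the barrier, counted from the reactant at its lowest located minimum, by 0.9 kcal/mol, which counts as about the same. In the third comparison, in electronic energy in the gas phase, the change from B3LYP-D3(BJ)/def2-SVP to M06-2X/6-31G(d)//B3LYP-D3(BJ)/def2-SVP raises the barrier, counted from the reactant at its lowest located minimum, by 2.7 kcal/mol.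

What remains is where the step leads. The step has a reaction energy in electronic energy between the minima at the two ends of the path at ωB97M-V/def2-TZVP//B3LYP-D3(BJ)/def2-SVP in the gas phase that comes to -11.4 kcal/mol. It also has a reaction energy in electronic energy between the minima at the two ends of the path at B3LYP-D3(BJ)/def2-SVP in the gas phase that comes to -12.0 kcal/mol. The calculation adds a reaction energy in electronic energy between the separate, relaxed molecules of the two sides at ωB97M-V/def2-TZVP//B3LYP-D3(BJ)/def2-SVP in the gas phase that comes to -11.3 kcal/mol. The blind forecast of -13.0 kcal/mol for the reaction energy in electronic energy between the separate, relaxed molecules of the two sides at ωB97M-V/def2-TZVP//B3LYP-D3(BJ)/def2-SVP in the gas phase lies 1.7 kcal/mol under the calculated value and counts as a hit.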